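The question: in the reaction `C[S:4]c1c(F)c(F)c(F)c(F)c1F.C[C:9](=[O:6])[O:7][OH:3]>>C[S@@:4](c1c(F)c(F)c(F)c(F)c1F)=[O:3].C[C:9]([OH:6])=[O:7]`, which bonds change, how far have they come at the transition state, and how high is the barrier?

The forecaster could see the structures, the bonds that change, the level and the medium, and it could see no number of the calculation. S4 carries a methyl group and a ring with five fluorine atoms. O3 bears H3 and is joined through O7 to C9, and C9 also carries O6 as a carbonyl oxygen and a methyl group. S4-O3 forms, H3-O6 forms, O3-H3 breaks and O3-O7 breaks. Partner A is `C[S:4]c1c(F)c(F)c(F)c(F)c1F`, which bears S4, and partner B is `C[C:9](=[O:6])[O:7][OH:3]`, which bears O3, O6, O7, H3 and C9.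

The forecaster reasoned that the lone pair on S4 would attack O3. It pictured O3-O7 breaking in the same motion, with H3 migrating from O3 to O6. It reasoned that the fluorinated ring would drain density from that lone pair and slow the attack. The forecaster argued that the methyl group on S4 could not compensate for the ring. The forecaster assumed that the acetyl side would bring no special activation. A barrier above that of an ordinary thioether oxidation was expected. The forecaster expected the proton to be a following motion. It expected H3 to stand closer to O3 than to O6 at the saddle. The O3-H3 distance should be stretched from a normal hydroxyl bond. The forecaster judged that S4-O3 would be on its way and that O3-O7 would be elongated. The forecaster concluded that the transition state would be central.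

In the calculation, the path has a single stage. For the bond that H3 leaves, the optimised structures have O3-H3 at 0.99 Å at the reactant end of the path and O3-H3 at 1.02 Å at the transition state. The forecast of 1.05 Å for O3-H3 came out 0.03 Å too long, which counts as a hit. The bond that H3 reaches has H3-O6 at 1.00 Å at the product end of the path and H3-O6 at 1.59 Å at the transition state. The forecast of 1.45 Å for H3-O6 came out 0.14 Å too short, which counts as a hit.

Among the heavy atoms, the peroxide link has O3-O7 at 1.43 Å at the reactant end of the path and O3-O7 at 1.89 Å at the transition state. The sulfur end has S4-O3 at 1.52 Å at the product end of the path and S4-O3 at 2.05 Å at the transition state.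

How far has each change gone? Here the bond orders are of Wiberg's kind, in the IAO basis and the charges are IAO charges, at B3LYP-D3(BJ)/def2-SVP. At the sulfur end, S4-O3 stands at 42% of its change in bond order at the transition state, and on the peroxide side, O3-O7 stands at 54% of its change in bond order. For the proton, H3-O6 stands at 17% of its change in bond order, and O3-H3 stands at 13% of its change in bond order. On average the four forming and breaking bonds stand at 31% of their change in bond order. The calculation assigns the four bonds a synchronicity of 0.65 at the transition state. The blind forecast that the transition state would be central does not hold: this is an early transition state.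

As for the sequence, along the path O3-O7 changes before O3-H3, and along the path S4-O3 changes before H3-O6. Along the path H3-O6 and O3-H3 change together.

What of the charge? Partner A has given up 0.49 e of charge at the transition state, and partner B has taken up 0.49 e of charge at the transition state. The sulfur atom carries 0.18 e on S4 at the reactant end of the path and 0.55 e on S4 at the transition state. The oxygen that leaves the peroxide link, O7, carries -0.15 e on O7 at the reactant end of the path and -0.37 e on O7 at the transition state.

The frontier orbitals of the two partners come to the HOMO of partner A at -6.6 eV at B3LYP-D3(BJ)/def2-SVP and the LUMO of partner B at -0.4 eV at B3LYP-D3(BJ)/def2-SVP, with a gap of 6.2 eV from the HOMO of partner A to the LUMO of partner B at B3LYP-D3(BJ)/def2-SVP. The opposite pairing has a gap of 6.4 eV from the HOMO of partner B to the LUMO of partner A at B3LYP-D3(BJ)/def2-SVP.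

Energy is the remaining question. For the energies, what follows is free energy (harmonic, 1 M) at ωB97M-V/def2-TZVP on geometries from B3LYP-D3(BJ)/def2-SVP in the gas phase wherever nothing else is named, with each barrier counted from the complex of the two partners. Each partner pays for reaching its transition-state geometry. The electronic distortion energy of partner B at B3LYP-D3(BJ)/def2-SVP in the gas phase, 31.5 kcal/mol, is larger than that of partner A, 0.9 kcal/mol. Against that cost stands an electronic interaction energy of -21.7 kcal/mol between the two distorted partners at the transition state at B3LYP-D3(BJ)/def2-SVP in the gas phase. The calculation puts the whole step at a reaction energy of -46.9 kcal/mol in free energy (harmonic, 1 M) between the minima at the two ends of the path at ωB97M-V/def2-TZVP//B3LYP-D3(BJ)/def2-SVP in the gas phase. The climb appears as a barrier in electronic energy above the separated molecules at B3LYP-D3(BJ)/def2-SVP in the gas phase that comes to 10.6 kcal/mol. For the step itself the calculation then arrives at a barrier in free energy (harmonic, 1 M) above the complex of the two partners at ωB97M-V/def2-TZVP//B3LYP-D3(BJ)/def2-SVP in the gas phase that comes to 24.2 kcal/mol. The blind forecast of 22.0 kcal/mol for the barrier in free energy (harmonic, 1 M) above the complex of the two partners at ωB97M-V/def2-TZVP//B3LYP-D3(BJ)/def2-SVP in the gas phase came out 2.2 kcal/mol too low.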